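What would someone think on seeing `C=[CH:5][CH:8]=O` beside `C=C[CH:3]=[CH2:7]` and the single product `C=C[CH:3]([CH2:7][CH:8]=O)[CH:5]=C`? The forecaster pictured a single bond adding over a double bond in one step. It reasoned that such an addition should have no easy arrangement of its atoms, since all three changing bonds would have to be partly made or partly broken at once.

Which bonds change, as drawn? C8-C5 breaks. C8-C7 forms, and C3-C5 forms. The four reacting atoms C3, C5, C7 and C8 make a ring of four at the saddle point, and the product side is one molecule.

How high did the forecaster put the barrier? It argued that a forbidden addition with a heavily distorted geometry should cost a great deal of energy. The forecaster concluded that the barrier would be very high.

What did it think of the formyl carbon? The forecaster pictured this carbon as the migrating centre, bridging its old partner and its new one. It reasoned that the carbonyl group could take up some electron density, so that the carbon should tolerate partial bonding to two carbons at once. The breaking bond was expected to be well stretched yet still partly bonded. The forming bond to the diene's end was expected to be somewhat the longer of the two.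

Where would the transition state sit between the two sides? The forecaster thought that one single bond and one pi bond would be traded for two single bonds, so that the energy change should be close to neutral. With the third bond also expected to be only partly made, it guessed a central transition state.

The energies are electronic energies at B3LYP-D3/TZVP in the gas phase, each side as the set optimised it, each molecule on its own: the energies and the saddle point come from the RGD1 data set, which assigned the saddle point to this reaction with a trained classifier and reports no path followed from it at a DFT level. Ours are the bond orders (Wiberg, IAO basis) and the IAO charges, at B3LYP-D3(BJ)/def2-SVP on the set's geometries.

What does the ring look like at the saddle point? The calculation gives lengths of 1.62 Å for C8-C7 and 2.11 Å for C3-C5 and 1.75 Å for C8-C5 at the transition state. The bond orders go with these lengths: the calculation finds a C8-C7 bond order of 0.80, a C3-C5 bond order of 0.35 and a C8-C5 bond order of 0.65. The former double bond of the diene shows a C3-C7 bond order of 1.09.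

How far has each bond come? In shares of the change: C8-C7 has made 81% of its change in bond order, and C8-C5 has made 38% of its change in bond order. For the third bond, C3-C5 has made 35% of its change in bond order. Over the whole ring, the three forming and breaking bonds have made 51% of their change in bond order on average.

Where does the charge lie? The calculation puts 0.20 e on C8 and -0.31 e on C7.

How high is the saddle point? The calculation gives a barrier above the separate reactants that comes to 62.3 kcal/mol. The step as a whole has a -13.4 kcal/mol reaction energy. At this level, that is further downhill from the separate reactants than the near-neutral change the forecaster expected. For the way back the calculation gives a reverse barrier above the product that comes to 75.7 kcal/mol.

What became of each item? On the height: the blind forecast of 55.0 kcal/mol for the barrier came out 7.3 kcal/mol too low. On the new bond of the formyl carbon: the blind forecast of 2.20 Å for C8-C7 at the transition state came out 0.58 Å too long. On its old bond: the forecast of 2.05 Å for C8-C5 came out 0.30 Å too long. On the place of the saddle point: the blind forecast that the transition state would be central holds: the transition state is central.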